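`CC[CH:4]=[N+:3]=[N-:7].NC(=O)[CH:1]=[CH2:5]`

How high is the barrier when a diazo compound closes a ring onto acrylamide, and how far does that number differ from one setting of the calculation to the next?

Let us begin with the groups, which you can read straight off the drawing. An ethyl group sits on C4 and an amide group sits on C1: `CC[CH:4]=[N+:3]=[N-:7].NC(=O)[CH:1]=[CH2:5]>>CC[C@@H:4]1[N:3]=[N:7][C@H:1](C(N)=O)[CH2:5]1`. In the diazo compound, C4 also carries one hydrogen and is double-bonded to N3, and N3 is double-bonded to the terminal N7. N3 bears a formal positive charge and N7 a formal negative charge. In acrylamide, C1 carries one hydrogen and the carbonyl carbon of the amide group, and it is double-bonded to C5. C5 is a methylene end with no substituent on it.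

Now look at the product. C4 is bonded to C5 and N7 is bonded to C1, so C4, N3, N7, C1 and C5 make a five-membered ring. Those are the two new bonds: C4-C5 and N7-C1 form in the same step. C4-N3 drops to a single bond, and C5-C1 drops to a single bond. N3-N7 is drawn as a double bond on both sides of the arrow. The ethyl group stays on C4, the amide group stays on C1, and the methylene carbon C5 stands between those two carbons in the ring. C4 and C1 each carry four different substituents in the product, which is drawn with both stereocentres defined. No atom leaves, and the product as drawn has no formal charges. At the transition state the reacting atoms form a ring of five atoms, and the amide carbonyl group is s-cis to the reacting C5-C1 double bond.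

Those are the structures; the energies come next. Energies are electronic, at B3LYP-D3(BJ)/def2-SVP; the barrier is counted from the complex of the two partners; each number in a solvent rests on single points at the gas-phase geometries and is set against the gas phase; 0.5 kcal/mol or less counts as about the same. The calculation gives this step a barrier of 9.1 kcal/mol in the gas phase. With the conductor-like model, acetonitrile lowers the barrier by 1.0 kcal/mol; toluene lowers it by 0.4 kcal/mol: the second counts as about the same as in the gas phase. With SMD, acetonitrile lowers the barrier by 0.9 kcal/mol; toluene lowers it by 0.2 kcal/mol: the second counts as about the same as in the gas phase. Which of the two continuum models is used, the conductor-like one or SMD, moves the barrier by no more than 0.5 kcal/mol for either solvent. By charge is meant the IAO charge. The labelled atoms are C4, N3 and N7 of the diazo compound and C1 and C5 of acrylamide; C4-C5 and N7-C1 form, C4-N3 and C5-C1 each drop to a single bond, and N3-N7 is drawn double on both sides. The labelled atoms bear 0.22 e less charge, whatever its sign, at the transition state than at the reactant end of the path. Take 100 steps computed alike whose labelled atoms bear over 0.10 e less charge, signs aside, at the transition state: acetonitrile in the conductor-like model lowers the barrier in 31 of them, leaves it about the same in 38 and raises it in 31; this step is among the 31 with the lower barrier; in SMD acetonitrile lowers this step's barrier.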